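How far apart do the two values of this step's reaction energy lie, which way does the correction run, and what margin do I keep on a further step of its kind?

That is worth taking slowly, and we start with the groups as drawn: a formyl group and a substituted phenyl ring stand on one alkene carbon, and two methyl groups stand on the other: `CC(=O)c1ccc(/[C:4]([CH:8]=[O:2])=[C:9](\C)[CH3:7])cc1>>CC(=O)c1ccc(/[C:4](=[CH:8]/[OH:2])[C:9](C)=[CH2:7])cc1`.

The step drawn here, read from left to right, is a [1,5] sigmatropic shift of hydrogen from a methyl group, cis to the carbonyl group, to the oxygen of an enone or enal, giving a dienol.

The left-hand molecule is the enal. Its alkene carbons carry the labels C4 and C9, its formyl carbon is C8, and the oxygen of that formyl group is O2. C7 is the methyl carbon that gives up H7, and the other methyl group on C9 carries no label. The ring on C4 has an acetyl group in the para position. C8 bears one hydrogen of its own, and that hydrogen is not the one that moves. The right-hand molecule is the dienol, an isomer of the enal, with a hydroxyl group at O2 and a methylene end at C7. One bond is new on the product side, H7-O2, and one is gone, H7-C7. Along the chain between those two atoms, C7-C9 rises to a double bond and C9-C4 drops to a single bond. Further along that chain, C4-C8 rises to a double bond and C8-O2 drops to a single bond.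

A single level serves throughout, B3LYP-D3(BJ)/def2-SVP in the gas phase, for geometries and harmonic frequencies too; throughout this class one molecule becomes another; the two reaction energies told here are taken between the reactant and the product, each at its lowest located minimum, as the product side's energy less the reactant side's. This step's reaction energy is 7.6 kcal/mol in electronic energy and 8.5 kcal/mol with zero-point energy: a correction of +0.9 kcal/mol. Zero-point energy is what vibrations hold even at absolute zero; no molecule is gained or lost here, so the correction reflects stiffer or softer vibrations, not more or fewer of them. Over all 14,077 computed steps in which one molecule becomes another, whatever their class, none larger than 26 non-hydrogen atoms, the median of the corrections is 0.0 kcal/mol and four in five fall between -0.9 kcal/mol and +1.8 kcal/mol; without a class to go by, the estimate is the electronic reaction energy itself, give or take 1.8 kcal/mol. The 153 steps counted for this class have their median correction at +0.8 kcal/mol, and four in five of the corrections lie between +0.5 kcal/mol and +1.0 kcal/mol; this step lies inside that range. To estimate the reaction energy with zero-point energy of a further step of this class, add 0.8 kcal/mol to its electronic reaction energy and allow 0.3 kcal/mol, that range's farthest reach from its median; it is the correction's spread that the margin measures: how accurate the reaction energy is at this level is another matter. This step by the coarser rule: 7.6 kcal/mol unchanged, against 8.5 kcal/mol from the calculation, a gap of 0.9 kcal/mol, inside that rule's margin of 1.8 kcal/mol. The class's rule yields 7.6 kcal/mol plus 0.8 kcal/mol, that is 8.4 kcal/mol, and leaves 0.1 kcal/mol to the computed 8.5 kcal/mol: inside the class's margin of 0.3 kcal/mol; on this step the class's rule is the closer of the two.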